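In `CS(=O)(=O)n1[cH:7][cH:3][cH:6][cH:8]1`, a methylsulfonyl group stands on the ring nitrogen of a five-membered ring. The two carbons next to that nitrogen, C7 and C8, each carry one hydrogen, and C3 and C6 are the inner carbons of the ring. In `C1CC([CH:2]=[O:4])C1`, the carbonyl carbon C2 carries one hydrogen and a cyclobutyl ring, and O4 is its oxygen. The step as drawn is `CS(=O)(=O)n1[cH:7][cH:3][cH:6][cH:8]1.C1CC([CH:2]=[O:4])C1>>CS(=O)(=O)N1[C@H:7]2[CH:3]=[CH:6][C@@H:8]1[O:4][C@@H:2]2C1CCC1`.

As drawn, from left to right, this step is a hetero-Diels-Alder reaction of a diene with a heterodienophile.

Two bonds form, C7-C2 and C8-O4. In the drawn product, C2-O4 drops to a single bond, C7-C3 and C6-C8 drop to single bonds, and C3-C6 rises to a double bond. The nitrogen with its methylsulfonyl group now bridges C7 and C8. At the saddle point the reacting atoms form a ring of six atoms, and its shape is endo, with cyclobutyl as the reference group.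

The saddle point and the minima on both sides were optimised at B3LYP-D3(BJ)/def2-SVP. Single points at M06-2X/def2-TZVP and ωB97X-D/def2-SVP were then taken on those structures. What does each of these levels do to the barrier, and how high is the barrier at each one? What becomes of the reaction energy?

Unless something else is named, an energy here is an electronic energy at B3LYP-D3(BJ)/def2-SVP in the gas phase and a barrier is counted from the separated molecules. The shifts come ahead of the barriers themselves. From B3LYP-D3(BJ)/def2-SVP to M06-2X/def2-TZVP//B3LYP-D3(BJ)/def2-SVP the barrier, counted from the separated molecules, rises by 4.5 kcal/mol; both barriers are in electronic energy in the gas phase. For the other single-point level, from B3LYP-D3(BJ)/def2-SVP to ωB97X-D/def2-SVP//B3LYP-D3(BJ)/def2-SVP the barrier, counted from the separated molecules, moves by 1.0 kcal/mol: the two values count as about the same; both barriers are in electronic energy in the gas phase.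

Now the barriers. The level of the optimisation gives a barrier that comes to 24.5 kcal/mol above the separated molecules, in electronic energy at B3LYP-D3(BJ)/def2-SVP in the gas phase. The single point at the saddle point and the minima then yields a barrier that comes to 29.0 kcal/mol above the separated molecules, in electronic energy at M06-2X/def2-TZVP//B3LYP-D3(BJ)/def2-SVP in the gas phase. The remaining single point yields a barrier that comes to 25.5 kcal/mol above the separated molecules, in electronic energy at ωB97X-D/def2-SVP//B3LYP-D3(BJ)/def2-SVP in the gas phase.

The two ends of the step remain, the separated reactants and the relaxed product. Between them, the calculation places a reaction energy of 9.6 kcal/mol between the separate, relaxed molecules of the two sides, in electronic energy at B3LYP-D3(BJ)/def2-SVP in the gas phase. The single points on the minima give a reaction energy of 10.3 kcal/mol between the separate, relaxed molecules of the two sides, in electronic energy at M06-2X/def2-TZVP//B3LYP-D3(BJ)/def2-SVP in the gas phase. The last level gives a reaction energy of 5.8 kcal/mol between the separate, relaxed molecules of the two sides, in electronic energy at ωB97X-D/def2-SVP//B3LYP-D3(BJ)/def2-SVP in the gas phase.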